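Student: How high is the barrier when `[CH2:4]=[N:9]N[C:2](=O)[NH:3]C` rearranges to `CNCN1NC1=O`, and what does the transition state look like?

Tutor: Let me begin with what a forecaster thought who saw only the two structures. The forecaster pictured the lone pair of N3 reaching for the imine carbon C4. It reasoned that the amide bond to be given up is a strengthened one. It also reasoned that the product, a three-membered ring bearing a carbonyl group, would lie high in energy. From this the forecaster concluded that the barrier should be high. The forecaster argued that the cost of the product would already be felt at the saddle point, so it expected a late transition state. In such a transition state the new bond from N3 to C4 should be close to a normal single bond, and the old bond from N3 to C2 should be stretched but still present.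

Now read the drawn structures yourself. The methylamino nitrogen N3 sits on the carbonyl carbon C2 in the reactant and on the methylene carbon C4 in the product. N3-C4 forms, C2-N9 forms and N3-C2 breaks, while C4-N9 drops to a single bond. The product holds a ring of three atoms, made of C2, N9 and the neighbouring nitrogen. At the transition state the reacting atoms N3, C2, N9 and C4 form a ring of four atoms.

Start with the geometry of that ring. The optimised saddle point has N3-C4 measuring 1.55 Å at the transition state, against N3-C4 measuring 1.42 Å at the product end of the path. On this forming bond, the blind forecast of 1.75 Å for N3-C4 at the transition state came out 0.20 Å too long. The bond that has to go starts with N3-C2 measuring 1.37 Å at the reactant end of the path, and at the top of the path the calculation finds N3-C2 measuring 1.60 Å at the transition state. The forecast of 2.05 Å for N3-C2 came out 0.45 Å too long. The ring-closing contact comes next: C2-N9 at the transition state, 1.86 Å, is longer than N3-C2, 1.60 Å.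

How far has each bond come? A word on terms: by bond order is meant the Wiberg bond order in the IAO basis, by charge the IAO charge, at B3LYP-D3(BJ)/def2-SVP. In these terms N3-C4 stands at 78% of its change in bond order at the transition state, whereas N3-C2 stands at 39% of its change in bond order. For the closure of the small ring, C2-N9 stands at 35% of its change in bond order. The motion across the saddle point has a single imaginary frequency of 261i cm-1, and of the stretching of the three forming and breaking bonds in the imaginary mode, C2-N9 makes up 88%. Over the whole set, on average the three forming and breaking bonds stand at 50% of their change in bond order at the transition state. As to where the saddle point lies, the blind forecast that the transition state would be late does not hold: this is a central transition state.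

That leaves your question about the height. The convention comes before the values: barriers are counted from the minimum at the reactant end of the path; unless something else is named they are given in electronic energy, in the gas phase, at ωB97M-V/def2-TZVP//B3LYP-D3(BJ)/def2-SVP. The step as a whole has a reaction energy in electronic energy between the minima at the two ends of the path at ωB97M-V/def2-TZVP//B3LYP-D3(BJ)/def2-SVP in the gas phase that comes to 32.5 kcal/mol. With the geometry's own method the climb comes out as a 61.7 kcal/mol barrier in electronic energy above the minimum at the reactant end of the path at B3LYP-D3(BJ)/def2-SVP in the gas phase. The second method yields a 56.0 kcal/mol barrier in electronic energy above the minimum at the reactant end of the path at M06-2X/def2-TZVP//B3LYP-D3(BJ)/def2-SVP in the gas phase. The reference method returns a 54.4 kcal/mol barrier in electronic energy above the minimum at the reactant end of the path at ωB97M-V/def2-TZVP//B3LYP-D3(BJ)/def2-SVP in the gas phase. Set against that value, the blind forecast of 62.0 kcal/mol for the barrier in electronic energy above the minimum at the reactant end of the path at ωB97M-V/def2-TZVP//B3LYP-D3(BJ)/def2-SVP in the gas phase came out 7.6 kcal/mol too high.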